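On the left of `C[Si:9](C)(C)[N:6]1CC[C@H](C=O)[C:1]1=[O:7]>>C[Si:9](C)(C)[O:7][C:1]1=[N:6]CC[C@@H]1C=O` a trimethylsilyl group sits on the ring nitrogen N6, and on the right the same group sits on O7. N6 is also bonded to C1, which carries O7, and the ring carbon next to C1 bears a formyl group. The ring is five-membered on both sides of the arrow. As drawn, from left to right, this step is a 1,3-shift of a silyl group from nitrogen to oxygen. Si9-O7 forms and Si9-N6 breaks, while N6-C1 rises to a double bond and C1-O7 drops to a single bond.

The forecaster pictured silicon between N6 and O7 with both bonds partly made. It reasoned that silicon would tolerate such an environment and that the amide oxygen would already lie close to silicon. It still expected a real cost from the migrating heavy atom and from twisting the amide partly out of conjugation. For the reaction energy the forecaster expected two effects to compete. It argued that a silicon-oxygen bond should be stronger than a silicon-nitrogen bond, which should push the shift downhill. It argued that losing the delocalization of the nitrogen lone pair onto the carbonyl would push the other way. It concluded that the product should lie below the reactant.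

For the energies that follow, here the level is ωB97M-V/def2-TZVP//B3LYP-D3(BJ)/def2-SVP in the gas phase, energies are told in electronic energy and a barrier is measured from the reactant at its lowest located minimum, save where something else is named. The calculation finds a 26.0 kcal/mol barrier in electronic energy above the reactant at its lowest located minimum at ωB97M-V/def2-TZVP//B3LYP-D3(BJ)/def2-SVP in the gas phase. The blind forecast of 26.0 kcal/mol for the barrier in electronic energy above the reactant at its lowest located minimum at ωB97M-V/def2-TZVP//B3LYP-D3(BJ)/def2-SVP in the gas phase turned out exactly right, which counts as a hit.

Zero-point energy comes next, with a 25.3 kcal/mol barrier in electronic energy with zero-point energy above the reactant at its lowest located minimum at ωB97M-V/def2-TZVP//B3LYP-D3(BJ)/def2-SVP in the gas phase. Enthalpy yields a 25.0 kcal/mol barrier in enthalpy above the reactant at its lowest located minimum at ωB97M-V/def2-TZVP//B3LYP-D3(BJ)/def2-SVP in the gas phase. The free energy of activation is the free energy of the saddle point minus that of the reactant, the quantity that governs the rate of the step. The harmonic treatment gives a 25.5 kcal/mol barrier in free energy (harmonic, 1 atm) above the reactant at its lowest located minimum at ωB97M-V/def2-TZVP//B3LYP-D3(BJ)/def2-SVP in the gas phase. Changing the standard state yields a 25.5 kcal/mol barrier in free energy (harmonic, 1 M) above the reactant at its lowest located minimum at ωB97M-V/def2-TZVP//B3LYP-D3(BJ)/def2-SVP in the gas phase. A different handling of the low modes brings a 25.6 kcal/mol barrier in free energy (low modes after Grimme, 1 atm) above the reactant at its lowest located minimum at ωB97M-V/def2-TZVP//B3LYP-D3(BJ)/def2-SVP in the gas phase. The same handling at the other standard state brings a 25.6 kcal/mol barrier in free energy (low modes after Grimme, 1 M) above the reactant at its lowest located minimum at ωB97M-V/def2-TZVP//B3LYP-D3(BJ)/def2-SVP in the gas phase.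

So far every barrier has been counted from the reactant at its lowest located minimum. The minimum at the reactant end of the path is a starting point of its own, and it carries a 25.8 kcal/mol barrier in electronic energy above the minimum at the reactant end of the path at ωB97M-V/def2-TZVP//B3LYP-D3(BJ)/def2-SVP in the gas phase.

Where does the step lead? The step ends with a 5.0 kcal/mol reaction energy in electronic energy between the minima at the two ends of the path at ωB97M-V/def2-TZVP//B3LYP-D3(BJ)/def2-SVP in the gas phase. The step also carries a 7.7 kcal/mol reaction energy in electronic energy between the minima at the two ends of the path at B3LYP-D3(BJ)/def2-SVP in the gas phase. The step likewise has a 5.2 kcal/mol reaction energy in electronic energy between the reactant and the product, each at its lowest located minimum at ωB97M-V/def2-TZVP//B3LYP-D3(BJ)/def2-SVP in the gas phase. As for the end point, the blind forecast of -3.0 kcal/mol for the reaction energy in electronic energy between the reactant and the product, each at its lowest located minimum at ωB97M-V/def2-TZVP//B3LYP-D3(BJ)/def2-SVP in the gas phase turned out 8.2 kcal/mol too low.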